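How far along its path does the saddle point of this step lie, and where does that place the step among others of its class? At the reactant end of the path, before any bond has started to change, stands a single open-chain molecule, and the reaction as drawn is `C/[CH:5]=[CH:3]/[CH2:2][CH2:6]/[CH:4]=[CH:1]/c1cccnc1>>C[C@@H:5]([CH:3]=[CH2:2])[C@@H:1](c1cccnc1)[CH:4]=[CH2:6]`. The step drawn here, read from left to right, is a Cope rearrangement.

Read along its chain, the reactant runs from a methyl group through C5, C3, C2, C6, C4 and C1 to a pyridine ring. C5 and C3 share one double bond, C4 and C1 share the other, and both double bonds are drawn trans. Between them lie the two methylene carbons, C2 and C6, joined by a single bond. The outer carbons of this diene unit carry the substituents: C5 bears the methyl group and one hydrogen, and C1 bears the pyridine ring and one hydrogen. The pyridine ring is attached through a carbon separated from the ring nitrogen by one ring carbon. C3 and C4 each carry one hydrogen, and C2 and C6 each carry two.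

Which bonds change? One new bond forms, C5-C1, and it joins the two substituted outer carbons. One bond breaks, C2-C6, the link between the methylene carbons. The other four links change their order: C3-C2 rises to a double bond, C6-C4 rises to a double bond, C5-C3 drops to a single bond, and C4-C1 drops to a single bond.

The product is again an open-chain diene, with its atoms connected differently. C5 now bears the methyl group, one hydrogen and a vinyl group made of C3 and C2. C1 now bears the pyridine ring, one hydrogen and a vinyl group made of C4 and C6. C2 and C6 have become methylene ends, and C5 and C1 are adjacent stereocentres, each drawn with a defined configuration. All six carbons named in the chain take part, and at the saddle point the reacting atoms form a ring of six atoms in a chair shape.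

Energies are electronic, at B3LYP-D3(BJ)/def2-SVP in the gas phase, counted from the minimum at the reactant end of the path; how far a bond has come means the share made of its change in Wiberg bond order between the path's two ends. The step has a barrier of 33.7 kcal/mol and a reaction energy of +8.0 kcal/mol. The saddle point has C5-C1 at 2.16 Å (bond order 0.42) and C2-C6 at 2.26 Å (bond order 0.34). The 509 steps of its class, computed alike, have a median of 49% for how far the two forming and breaking bonds have come at the saddle point, and eight of ten lie between 47% and 53%; here it is 55% on the mean: this step lies over the upper end of that span. Halved at the median of their reaction energies, -2.0 kcal/mol, these steps show a median of 48% at the saddle points of the half with the lower reaction energies and of 50% in the other half: in this class the bonds have come less far at the saddle points of the steps with the lower reaction energies; this step is of the half with the higher reaction energies. Three classes, computed alike and ordered by their median reaction energies, each with that median and, behind it, the median of how far the bonds have come at its saddle points: 165 steps of the kind a Curtius rearrangement: -47.7 kcal/mol, 35%; 251 steps of the kind a [2+2] cycloaddition of two ketenes to a 4-alkylidene beta-lactone (the diketene type): -30.8 kcal/mol, 33%; this step's own class, 509 steps: -2.0 kcal/mol, 49%. In this step's class the bonds have come within 4 points of the class's median in eight of ten or more of the steps: so much to allow for on a next step of the class; less far the lower that next step's reaction energy. At the more reliable ωB97M-V/def2-TZVP the median reaction energy for the Curtius rearrangement would be about -56 kcal/mol in place of -47.7 kcal/mol.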